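`COc1ccc([C:2]#[N+:9][N-:1]C)cc1.CS[C:7]#[CH:3]`

Look first at what sits on the reacting atoms. C2 carries a methoxyphenyl ring, N1 carries a methyl group, and N9 stands between them. On the alkyne, C7 carries a methylthio group and C3 carries a single hydrogen. The step as drawn is `COc1ccc([C:2]#[N+:9][N-:1]C)cc1.CS[C:7]#[CH:3]>>COc1ccc(-[c:2]2[n:9][n:1](C)[cH:3][c:7]2SC)cc1`.

As drawn, from left to right, this step is a 1,3-dipolar cycloaddition of a nitrile imine to an alkyne.

Two new bonds are needed: C2-C7 forms and N1-C3 forms. The product has a five-membered ring with two neighbouring nitrogens and three carbons. On that ring the methylthio group stands next to the methoxyphenyl group.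

From the structures one would expect the dipole to start high in energy, and that should ease the climb. The forecaster reasoned that the methoxyphenyl group would spread out the dipole and push the barrier up. It reasoned that the methylthio group would polarize the triple bond and make C3 the more nucleophilic end. The forecaster judged the pairing of C2 with C7 to be the less favoured one electronically, and it expected a further cost from the methylthio group landing next to the aryl group. For the overall energy change, the forecaster reasoned that two pi bonds in high-energy partners would give way to two sigma bonds and an aromatic five-membered ring. That exchange should make the step strongly downhill.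

Now for the calculation. The setting, unless another is named: electronic energy, ωB97M-V/def2-TZVP//B3LYP-D3(BJ)/def2-SVP, the gas phase, with a barrier measured from the complex of the two partners. The climb comes out as a barrier of 8.4 kcal/mol at ωB97M-V/def2-TZVP//B3LYP-D3(BJ)/def2-SVP in the gas phase, in electronic energy, above the complex of the two partners. The blind forecast of 14.0 kcal/mol for the barrier in electronic energy above the complex of the two partners at ωB97M-V/def2-TZVP//B3LYP-D3(BJ)/def2-SVP in the gas phase was 5.6 kcal/mol too high.

A practical chemist will want to see the same structures put through other methods. The barrier in electronic energy above the complex of the two partners in the gas phase, always with the saddle point and the minima on both sides as optimised at B3LYP-D3(BJ)/def2-SVP, comes to 6.8 kcal/mol at B3LYP-D3(BJ)/def2-SVP, 7.6 kcal/mol at B3LYP-D3(BJ)/def2-TZVP, 8.6 kcal/mol at M06-2X/6-31G(d), 6.6 kcal/mol at PBE0-D3(BJ)/def2-TZVP and 8.4 kcal/mol at ωB97M-V/def2-TZVP. Each of these can be held against the level that supplied the geometries. In the first comparison, going from B3LYP-D3(BJ)/def2-SVP to B3LYP-D3(BJ)/def2-TZVP//B3LYP-D3(BJ)/def2-SVP, in electronic energy in the gas phase, moves the barrier, counted from the complex of the two partners, by 0.8 kcal/mol: the two values count as about the same. In the second, going from B3LYP-D3(BJ)/def2-SVP to M06-2X/6-31G(d)//B3LYP-D3(BJ)/def2-SVP, in electronic energy in the gas phase, raises the barrier, counted from the complex of the two partners, by 1.8 kcal/mol. In the third, going from B3LYP-D3(BJ)/def2-SVP to PBE0-D3(BJ)/def2-TZVP//B3LYP-D3(BJ)/def2-SVP, in electronic energy in the gas phase, moves the barrier, counted from the complex of the two partners, by 0.2 kcal/mol: the two values count as about the same.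

That leaves the finished ring. The step delivers a reaction energy of -106.9 kcal/mol at ωB97M-V/def2-TZVP//B3LYP-D3(BJ)/def2-SVP in the gas phase, in electronic energy, between the minima at the two ends of the path. The geometry level gives a reaction energy of -104.0 kcal/mol at B3LYP-D3(BJ)/def2-SVP in the gas phase, in electronic energy, between the minima at the two ends of the path. The blind forecast of -68.0 kcal/mol for the reaction energy in electronic energy between the minima at the two ends of the path at ωB97M-V/def2-TZVP//B3LYP-D3(BJ)/def2-SVP in the gas phase was 38.9 kcal/mol too high.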